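In `CO[C:3]1=[CH:7][CH:4]=[CH:9]C1.N#C[C:2]#[C:6]C#N>>CO[C@:3]12C[C@H:9]([CH:4]=[CH:7]1)[C:6](C#N)=[C:2]2C#N`, the bonds C3-C2 and C9-C6 have to be made, and none of the drawn bonds breaks. As drawn, from left to right, this step is a Diels-Alder reaction with an alkyne as the dienophile. The diene is a methoxycyclopentadiene, a five-membered carbon ring with the double bonds C3-C7 and C4-C9 joined through the single bond C7-C4; a methylene group closes the ring between C9 and C3. The dienophile is dicyanoacetylene, with the triple bond C2-C6 at the centre of its chain. Each of C2 and C6 carries one cyano group. C3 carries the methoxy group through its oxygen and bears no hydrogen, whereas C9 bears one hydrogen. The right side holds a single molecule with a norbornadiene skeleton. C3 and C9 are its bridgeheads, linked by the methylene group as a one-carbon bridge, by C7 and C4 as a two-carbon bridge, and by C2 and C6 as a further two-carbon bridge. C3-C7 drops to a single bond, and C4-C9 drops to a single bond. C7-C4 rises to a double bond. C2-C6 changes from a triple to a double bond. The geometries come from B3LYP-D3(BJ)/def2-SVP and stay the same at both levels; a reaction energy is the difference between the separate, relaxed molecules of the two sides; electronic energies in the gas phase are used throughout. This step's reaction energy reads -36.3 kcal/mol at M06-2X/def2-TZVP and -41.7 kcal/mol at ωB97M-V/def2-TZVP; the shift is -5.4 kcal/mol. Over 121 counted steps of this class, shifts run from -5.1 kcal/mol to -3.3 kcal/mol in eight cases of ten, with a median of -4.1 kcal/mol; this step, one of those counted, lies under that span. For a further step in this class, its reaction energy at M06-2X/def2-TZVP less 4.1 kcal/mol stands for the one at ωB97M-V/def2-TZVP; 1.0 kcal/mol is the margin (how far that span reaches from its median); the margin is on the shift between the two levels alone, not on how accurate either level is. This step by the rule: -36.3 kcal/mol less 4.1 kcal/mol comes to -40.4 kcal/mol; at ωB97M-V/def2-TZVP the calculation gives -41.7 kcal/mol, 1.3 kcal/mol away, outside the margin.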